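Which bonds does this step break, and which molecules stand on each side of the arrow?

Each of the two bridgehead carbons of `FC(F)(F)[C:7]1=[C:6](Oc2ccccc2)[C@@H:3]2CC[C@H:4]1[C:9]2=[O:8]`, C3 and C4, carries one hydrogen and is bonded to the carbonyl carbon C9, which holds oxygen O8 by a double bond. Next to C3 stands C6, which bears a phenoxy group; next to C4 stands C7, which bears a trifluoromethyl group, and a double bond joins C6 and C7. A chain of two methylene groups also connects C3 and C4. On the other side of the arrow stand two separate molecules, `[O+:8]#[C-:9]` and `FC(F)(F)[C:7]1=[CH:4]CC[CH:3]=[C:6]1Oc1ccccc1`. The step drawn here, read from left to right, is a cheletropic loss of carbon monoxide from a cyclic ketone to a diene.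

The left-hand molecule is a bicyclic ketone with seven carbons in its ring framework. The diene is a single six-membered carbon ring. The small molecule is carbon monoxide, drawn with a formal negative charge on carbon and a formal positive charge on oxygen. Two bonds break, C3-C9 and C4-C9, and no bond forms between atoms that are apart on the left. C9 has three neighbouring atoms on the left and one on the right, while C3 and C4 each have four on the left and three on the right. C9-O8 is drawn double in the ketone and triple in carbon monoxide. C3-C6 rises to a double bond. C7-C4 rises to a double bond. C6-C7 drops to a single bond. On the right, the double bond at C6 carries the phenoxy group and ends at C3, and the double bond at C7 carries the trifluoromethyl group and ends at C4.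

By reaction energy is meant the difference between the separate, relaxed molecules of the two sides; one set of geometries, optimised at B3LYP-D3(BJ)/def2-SVP, serves both levels; electronic energies in the gas phase are used throughout. For this step the calculation gives a reaction energy of 10.4 kcal/mol at B3LYP-D3(BJ)/def2-SVP and of 3.6 kcal/mol at B3LYP-D3(BJ)/def2-TZVP; the shift is -6.8 kcal/mol. In this class, with 454 steps counted, the shift has a median of -6.3 kcal/mol, eight of ten from -6.9 kcal/mol to -5.6 kcal/mol; among those counted, this step lies inside that span. For a further step of this class, take 6.3 kcal/mol off its reaction energy at B3LYP-D3(BJ)/def2-SVP to estimate the one at B3LYP-D3(BJ)/def2-TZVP, allowing 0.7 kcal/mol, that span's farthest reach from its median; such a margin covers the move from one level to the other and says nothing of the error left at the second. Worked on this step, 10.4 kcal/mol less 6.3 kcal/mol makes 4.1 kcal/mol, against 3.6 kcal/mol at B3LYP-D3(BJ)/def2-TZVP, a gap of 0.5 kcal/mol, inside the margin.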